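How far along its path from reactants to products does the saddle point of this step lie, and does the step go with its class in that respect?

Start at the reactant end of the path, before any bond has started to change. The reaction as drawn is `Fc1cccc([NH2+:8][BH3-:4])c1.C/[CH:1]=[N:9]/C>>Fc1cccc([NH:8][BH2:4])c1.C[CH2:1][NH:9]C`.

The step drawn here, read from left to right, is a transfer of two hydrogens from an amine borane to an imine.

On the left stand two molecules. The amine borane `[BH3-:4][NH2+:8]c1cccc(F)c1` has nitrogen N8 and boron B4 joined by a single bond, and it is drawn with a formal plus charge on N8 and a formal minus charge on B4. N8 carries four groups: B4, H8, a second hydrogen and a benzene ring. That ring has six carbons and bears a fluorine meta to the carbon joined to N8, so the fluorine stands on no reacting atom. B4 carries N8, H4 and two further hydrogens. The imine `C/[CH:1]=[N:9]/C` has a double bond between C1 and N9. C1 bears a methyl group and one hydrogen, and N9 bears a methyl group and no hydrogen.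

The reacting atoms make two pairs: N8 and B4 in one molecule, C1 and N9 in the other. Two hydrogens cross from the first pair to the second. H8 passes from nitrogen to nitrogen: H8-N8 breaks and H8-N9 forms. H4 passes from boron to carbon: B4-H4 breaks and H4-C1 forms. Two bonds form and two break in the same step. C1 and N9 stay joined, and C1-N9 drops to a single bond. B4 and N8 stay joined as well.

On the right stand two neutral molecules. In `[BH2:4][NH:8]c1cccc(F)c1`, N8 carries the ring, B4 and one hydrogen, and B4 carries N8 and two hydrogens, with neither atom drawn with a charge. In `C[CH2:1][NH:9]C`, C1 carries its methyl group, N9 and two hydrogens, the former H4 among them, and N9 carries C1, its methyl group and the former H8.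

How far a bond has come means the share that it has made of its change in Wiberg bond order between the path's two ends; energies are electronic, at B3LYP-D3(BJ)/def2-SVP, in the gas phase, counted from the complex of the two partners.

The barrier comes to 17.4 kcal/mol, the reaction energy to -22.8 kcal/mol.

At the saddle point H8-N9 measures 1.11 Å (bond order 0.67), H4-C1 measures 2.12 Å (bond order 0.09), H8-N8 measures 1.61 Å (bond order 0.21) and B4-H4 measures 1.27 Å (bond order 0.85).

At the saddle point the four forming and breaking bonds have come 41% of their way on the mean; its class, 36 steps computed alike, has a median of 38%, with eight of ten from 36% to 41%: this step lies at the upper edge of that span, within a point of its end.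

Halved at the median of their reaction energies, -19.1 kcal/mol, these steps show a median of 38% at the saddle points of the more downhill half and of 38% in the other half: within a point of each other: in this class the two halves do not part; this step is of the more downhill half.

Three classes, computed alike and ordered by their median reaction energies, each with that median and, behind it, the median of how far the bonds have come at its saddle points: 3,848 steps of the kind a Diels-Alder reaction: -34.9 kcal/mol, 35%; this step's own class, 36 steps: -19.1 kcal/mol, 38%; 210 steps of the kind a Diels-Alder reaction of an azine with an alkene: -7.0 kcal/mol, 42%.

A next step of this step's class has 3 points to allow for around the class's median: eight of ten or more of its steps keep within that. At the more reliable ωB97M-V/def2-TZVP the median reaction energy for the Diels-Alder reaction of an azine with an alkene would be about -13 kcal/mol in place of -7.0 kcal/mol.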